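The bonds that have to be made and broken can be read from the drawn step: `C/[N+:8]([CH2-:9])=[CH:7]/[C:1](C)=O.C=CC[CH:6]=[CH2:5]>>C=CC[C@@H:6]1[CH2:9][N:8](C)[C@@H:7]([C:1](C)=O)[CH2:5]1`. C7-C5 and C9-C6 form. C5-C6 drops to a single bond, and the carbon-nitrogen double bond at C7 drops to a single bond as well. Nothing is cut in two, and every atom of both molecules ends up in the one product. In `[CH2-:9]/[N+:8](C)=[CH:7]\[C:1](C)=O` the methylene end C9 stands on N8, which also carries a methyl group, and C7 on the other side of N8 bears the acetyl group through C1. In `C=CC[CH:6]=[CH2:5]` C5 is the terminal carbon of one alkene, C6 bears the allyl group, and the second double bond of that molecule stays as drawn. A five-membered ring of N8, C7, C5, C6 and C9 closes in `C=CC[C@H:6]1[CH2:5][C@H:7]([C:1](C)=O)[N:8](C)[CH2:9]1`, with the acetyl group on C7 and the allyl group on C6.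

The step drawn here, read from left to right, is a 1,3-dipolar cycloaddition of an azomethine ylide to an alkene.

The saddle point of this step has the endo shape, and the carbonyl group on C7 is s-cis. This saddle point and the minima on both sides were optimised at B3LYP-D3(BJ)/def2-SVP in the gas phase, and every other level named here is a single point on those geometries. How high is the barrier at the geometry's own level? What does each of the other levels give for it, and what for the reaction energy? How far does each barrier lie from the one at the geometry's own level?

Energies are given in electronic energy at B3LYP-D3(BJ)/def2-SVP in the gas phase and a barrier is counted from the separated molecules, unless something else is named.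

For the climb to the saddle point, the calculation gives a barrier that comes to 2.9 kcal/mol above the separated molecules, in electronic energy at B3LYP-D3(BJ)/def2-SVP in the gas phase. One of the single points comes out with a barrier that comes to 12.0 kcal/mol above the separated molecules, in electronic energy at B3LYP/6-31G(d)//B3LYP-D3(BJ)/def2-SVP in the gas phase. A second single point yields a barrier that comes to 2.4 kcal/mol above the separated molecules, in electronic energy at B3LYP-D3(BJ)/6-31G(d)//B3LYP-D3(BJ)/def2-SVP in the gas phase. A third arrives at a barrier that comes to 4.4 kcal/mol above the separated molecules, in electronic energy at PBE0-D3(BJ)/def2-TZVP//B3LYP-D3(BJ)/def2-SVP in the gas phase.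

Now the reaction energies, from the two starting molecules to the ring product. The geometry's own level has a -51.8 kcal/mol reaction energy between the separate, relaxed molecules of the two sides, in electronic energy at B3LYP-D3(BJ)/def2-SVP in the gas phase. The single points on the minima then bring a -45.7 kcal/mol reaction energy between the separate, relaxed molecules of the two sides, in electronic energy at B3LYP/6-31G(d)//B3LYP-D3(BJ)/def2-SVP in the gas phase. Next comes a -53.9 kcal/mol reaction energy between the separate, relaxed molecules of the two sides, in electronic energy at B3LYP-D3(BJ)/6-31G(d)//B3LYP-D3(BJ)/def2-SVP in the gas phase. The last of them stands at a -56.3 kcal/mol reaction energy between the separate, relaxed molecules of the two sides, in electronic energy at PBE0-D3(BJ)/def2-TZVP//B3LYP-D3(BJ)/def2-SVP in the gas phase.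

What remains is the shift of each barrier against the geometry's own level, in the order used for the barriers. For the opening single point, in electronic energy in the gas phase, the change from B3LYP-D3(BJ)/def2-SVP to B3LYP/6-31G(d)//B3LYP-D3(BJ)/def2-SVP raises the barrier, counted from the separated molecules, by 9.1 kcal/mol. For the next one, in electronic energy in the gas phase, the change from B3LYP-D3(BJ)/def2-SVP to B3LYP-D3(BJ)/6-31G(d)//B3LYP-D3(BJ)/def2-SVP moves the barrier, counted from the separated molecules, by 0.5 kcal/mol: the two values count as about the same. For the third, in electronic energy in the gas phase, the change from B3LYP-D3(BJ)/def2-SVP to PBE0-D3(BJ)/def2-TZVP//B3LYP-D3(BJ)/def2-SVP raises the barrier, counted from the separated molecules, by 1.5 kcal/mol.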